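At the two ends of the reacting chain in `N#Cc1cccc([C:9]#[N+:2][N-:7][CH:5]=[CH2:6])c1>>N#Cc1cccc([C:9]2=[N:2][N:7]=[CH:5][CH2:6]2)c1` stand an aryl group and a methylene: C9 carries a phenyl ring with a cyano group meta to the point of attachment, and C6 is the terminal carbon with two hydrogens. As drawn, from left to right, this step is a 1,5-electrocyclisation of an N-vinyl nitrile imine. The reactant is an open chain of five atoms: C9, N2, N7, C5 and C6. C9 is triply bonded to N2, which bears a formal positive charge; the neighbouring N7 bears a formal negative charge and carries the vinyl group, whose C5 has one hydrogen and is doubly bonded to C6. The product is a neutral molecule with a five-membered ring made of those same atoms, in which N2 and N7 are adjacent. The one new bond is C9-C6, which closes the ring, and the drawing marks no bond as broken. C9-N2 is drawn double on the product side. N7-C5 rises to a double bond, and C5-C6 drops to a single bond. A reaction energy is the difference between the reactant and the product, each at its lowest located minimum; all energies are electronic energies in the gas phase; the geometries come from B3LYP-D3(BJ)/def2-SVP and stay the same at both levels. For this step the calculation gives a reaction energy of -39.0 kcal/mol at B3LYP-D3(BJ)/def2-SVP and of -51.5 kcal/mol at ωB97M-V/def2-TZVP; that is a shift of -12.5 kcal/mol. In this class, with 133 steps counted, the same change of level shifts the reaction energy by -11.2 kcal/mol in the median, by -12.4 kcal/mol to -10.3 kcal/mol in eight of ten; this step, one of those counted, lies under that span. As to a further step of the class, the reaction energy at ωB97M-V/def2-TZVP is estimated as the one at B3LYP-D3(BJ)/def2-SVP less 11.2 kcal/mol, with a margin of 1.2 kcal/mol, that span's farthest reach from its median; such a margin covers the move from one level to the other and says nothing of the error left at the second. This step by the rule: -39.0 kcal/mol less 11.2 kcal/mol comes to -50.2 kcal/mol, against -51.5 kcal/mol at ωB97M-V/def2-TZVP, 1.3 kcal/mol away, outside the margin.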